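What is the barrier of the step `C[C:7](=O)[O:4]/[CH:6]=[N:1]/c1ccccc1Cl>>C[C:7](=O)[N:1](c1ccccc1Cl)[CH:6]=[O:4]`, and from where and at which level of theory is it counted?

N1-C7 forms and O4-C7 breaks. In the reactant the acetyl carbon C7 is bonded to O4; in the product it is bonded to N1. C6 keeps both of its neighbours, O4 and N1, but the drawn bonds between them change: C6-O4 rises to a double bond, and C6-N1 drops to a single bond. The chlorophenyl ring stays on N1 throughout, so N1 in the product carries three carbon groups: the ring, the acetyl group and the formyl group built around C6. No atom enters or leaves, and the left side of the drawing holds one molecule, so no pair of partners enters the count. As drawn, from left to right, this step is a Mumm rearrangement.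

Three questions are open. How high is the saddle point between these two structures? From which minimum is its height counted? How far does the number move when the same geometries are taken to other levels?

A height needs a zero and a method, and the barrier of one saddle point can be quoted as several numbers. Energies are given in electronic energy at ωB97M-V/def2-TZVP//B3LYP-D3(BJ)/def2-SVP in the gas phase, unless something else is named, and a barrier is counted from the reactant at its lowest located minimum. On that convention, the calculation gives the acetyl transfer a barrier of 20.2 kcal/mol in electronic energy above the reactant at its lowest located minimum at ωB97M-V/def2-TZVP//B3LYP-D3(BJ)/def2-SVP in the gas phase.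

The minimum at the reactant end of the path is a starting point of its own. Counted from there, the climb to the saddle point is a barrier of 20.2 kcal/mol in electronic energy above the minimum at the reactant end of the path at ωB97M-V/def2-TZVP//B3LYP-D3(BJ)/def2-SVP in the gas phase.

Now the level of theory, with the structures held in place. With the saddle point and the minima on both sides kept as optimised at B3LYP-D3(BJ)/def2-SVP, the barrier in electronic energy above the reactant at its lowest located minimum in the gas phase comes to 18.0 kcal/mol at B3LYP-D3(BJ)/def2-SVP, 17.5 kcal/mol at B3LYP-D3(BJ)/def2-TZVP, 22.9 kcal/mol at M06-2X/def2-TZVP, 20.8 kcal/mol at ωB97X-D/def2-SVP and 20.2 kcal/mol at ωB97M-V/def2-TZVP. Each of these can be set against the level at which the geometries were optimised. For the first comparison, in electronic energy in the gas phase, the change from B3LYP-D3(BJ)/def2-SVP to B3LYP-D3(BJ)/def2-TZVP//B3LYP-D3(BJ)/def2-SVP moves the barrier, counted from the reactant at its lowest located minimum, by 0.5 kcal/mol, which counts as about the same. For the second, in electronic energy in the gas phase, the change from B3LYP-D3(BJ)/def2-SVP to M06-2X/def2-TZVP//B3LYP-D3(BJ)/def2-SVP raises the barrier, counted from the reactant at its lowest located minimum, by 4.9 kcal/mol. For the third, in electronic energy in the gas phase, the change from B3LYP-D3(BJ)/def2-SVP to ωB97X-D/def2-SVP//B3LYP-D3(BJ)/def2-SVP raises the barrier, counted from the reactant at its lowest located minimum, by 2.8 kcal/mol.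

What remains is where the step leads, from the acetyl group on O4 to the acetyl group on N1, ending at `CC(=O)N(C=O)c1ccccc1Cl`. The geometry's own level gives a -16.4 kcal/mol reaction energy in electronic energy between the minima at the two ends of the path at B3LYP-D3(BJ)/def2-SVP in the gas phase. The step has a -15.0 kcal/mol reaction energy in electronic energy between the minima at the two ends of the path at ωB97M-V/def2-TZVP//B3LYP-D3(BJ)/def2-SVP in the gas phase.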